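Question: follow the step `C[CH2:1][S:4][S@:9](C1OCCO1)=[O:7]>>C[CH:1]=[S:4].C1COC([S:9][OH:7])O1` from the reactant end of its path to the product end, and say where the transition state lies and how the changes in its bonds are timed.

Answer: H1-O7 has to form, and H1-C1 and S4-S9 have to break. In the reactant `C[CH2:1][S:4][S@@:9](=[O:7])C1OCCO1`, C1 carries H1, a methyl group and S4, and S4 is joined to S9. S9 carries O7 and one carbon atom of a ring. That ring has five members, two of them oxygen atoms, and it takes no part in the drawn change. H1 has to pass from C1 to O7, and these two atoms are linked through S4 and S9. On the product side, `C[CH:1]=[S:4]` holds C1 and S4, and C1-S4 rises to a double bond. The other product, `[OH:7][S:9]C1OCCO1`, holds S9, O7 and H1, with the ring still on S9 and the former H1 on O7, and S9-O7 drops to a single bond. As drawn, from left to right, this step is a syn elimination of a thiosulfinate over five centres, giving a thiocarbonyl compound and a sulfenic acid.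

Here the level is B3LYP-D3(BJ)/def2-SVP in the gas phase, energies are told in electronic energy and a barrier is measured from the minimum at the reactant end of the path, save where something else is named. By bond order is meant the Wiberg bond order in the IAO basis. The atoms to watch along the path are H1, C1 and O7, and then S4 and S9. 24% into the stretch of the path in which the bonds change, the electronic energy at B3LYP-D3(BJ)/def2-SVP in the gas phase stands at 8.7 kcal/mol above the minimum at the reactant end of the path; H1-O7 is 1.68 Å long (bond order 0.12), H1-C1 is 1.12 Å long (0.81), S4-S9 is 2.49 Å long (0.63).

Where does the transition state lie? The transition state comes at 46% of the stretch of the path in which the bonds change. Reaching that saddle point costs an 18.4 kcal/mol barrier above the minimum at the reactant end of the path, in electronic energy at B3LYP-D3(BJ)/def2-SVP in the gas phase. Energies taken anew on the same structures give a 30.0 kcal/mol barrier above the minimum at the reactant end of the path, in electronic energy at ωB97M-V/def2-TZVP//B3LYP-D3(BJ)/def2-SVP in the gas phase.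

How much of the change in bond order has been made at the transition state? The three forming and breaking bonds have made 54% of their change in bond order at the transition state, on average: by that measure (under 40% early, over 60% late) it is central; where it lies on the way, in per cent of the stretch, is another measure.

Do H1-C1 and H1-O7 change together or one after the other? Along the path H1-C1 and H1-O7 change together. At what point is each of H1-C1 and H1-O7 half changed? H1-C1 is half changed at 45% of the stretch of the path in which the bonds change, and H1-O7 is half changed at 46% of that stretch. Where does S4-S9 stand beside H1-O7 at the transition state? At the transition state, H1-O7 and S4-S9 are about equally far along. The path has a single stage.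

The same five atoms, H1, C1, O7, S4 and S9, are the ones to look at once more. 76% into the stretch of the path in which the bonds change, the electronic energy at B3LYP-D3(BJ)/def2-SVP in the gas phase stands at 12.5 kcal/mol above the minimum at the reactant end of the path; H1-O7 is 1.00 Å long (bond order 0.76), H1-C1 is 1.84 Å long (0.10), S4-S9 is 2.76 Å long (0.18). The path goes on beyond the point at 76% of that stretch: the energy there is still 2.4 kcal/mol above the minimum at the product end of the path. The step carries a reaction energy that comes to 10.1 kcal/mol between the minima at the two ends of the path, in electronic energy at B3LYP-D3(BJ)/def2-SVP in the gas phase. A basis as small as def2-SVP describes oxidised sulfur poorly. On the same geometries the more reliable ωB97M-V/def2-TZVP gives this step a reaction energy of +18.3 kcal/mol.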